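Only one bond has to break in `C[C@H:1]1[S:7][CH:3]=[C:8]1OC(F)(F)F>>C/[CH:1]=[C:8](\OC(F)(F)F)[CH:3]=[S:7]`: S7-C1 breaks, and no new bond forms between atoms that were apart. The other changes lie in bonds that stay in place. S7-C3 rises to a double bond, C8-C1 rises to a double bond, and C3-C8 drops to a single bond. The drawn reactant has a ring of four atoms, one sulfur and three carbons. A methyl group stands on C1 and a trifluoromethoxy group on C8. In the drawn product the ring is gone, and the same four atoms form an open chain with S7 at one end and C1 at the other, next to the methyl group.

As drawn, from left to right, this step is a four-electron ring opening of a 2H-thiete.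

Several questions are open about this change. At what height above the reactant does the saddle point stand? Does that height depend on the point from which it is counted? How far does it move when the energy is taken at other levels on unchanged geometries? And where, in energy, does the path end?

The first answer needs a convention: here the level is ωB97M-V/def2-TZVP//B3LYP-D3(BJ)/def2-SVP in the gas phase, energies are told in electronic energy and a barrier is measured from the reactant at its lowest located minimum, save where something else is named. For the opening of the ring, the calculation arrives at a barrier of 27.4 kcal/mol above the reactant at its lowest located minimum, in electronic energy at ωB97M-V/def2-TZVP//B3LYP-D3(BJ)/def2-SVP in the gas phase.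

The end of the path itself offers a starting point of its own, and from there the same saddle point stands at a barrier of 27.4 kcal/mol above the minimum at the reactant end of the path, in electronic energy at ωB97M-V/def2-TZVP//B3LYP-D3(BJ)/def2-SVP in the gas phase.

The geometries can stay fixed while the energy method changes, and this places five levels side by side on one saddle point and its flanking minima. With the saddle point and the minima on both sides kept as optimised at B3LYP-D3(BJ)/def2-SVP, the barrier in electronic energy above the reactant at its lowest located minimum in the gas phase comes to 21.0 kcal/mol at B3LYP-D3(BJ)/def2-SVP, 20.6 kcal/mol at B3LYP-D3(BJ)/6-31G(d), 26.5 kcal/mol at M06-2X/6-311+G(d,p), 25.9 kcal/mol at PBE0-D3(BJ)/def2-TZVP and 27.4 kcal/mol at ωB97M-V/def2-TZVP.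

Each alternative can also be read as a shift against the level at which the geometries were optimised. For the first pairing, from B3LYP-D3(BJ)/def2-SVP to B3LYP-D3(BJ)/6-31G(d)//B3LYP-D3(BJ)/def2-SVP the barrier, counted from the reactant at its lowest located minimum, moves by 0.4 kcal/mol: the two values count as about the same; both barriers are in electronic energy in the gas phase. For the second, from B3LYP-D3(BJ)/def2-SVP to M06-2X/6-311+G(d,p)//B3LYP-D3(BJ)/def2-SVP the barrier, counted from the reactant at its lowest located minimum, rises by 5.5 kcal/mol; both barriers are in electronic energy in the gas phase. For the third, from B3LYP-D3(BJ)/def2-SVP to PBE0-D3(BJ)/def2-TZVP//B3LYP-D3(BJ)/def2-SVP the barrier, counted from the reactant at its lowest located minimum, rises by 4.9 kcal/mol; both barriers are in electronic energy in the gas phase.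

The step has a -8.5 kcal/mol reaction energy between the minima at the two ends of the path, in electronic energy at B3LYP-D3(BJ)/def2-SVP in the gas phase. The step shows a -2.7 kcal/mol reaction energy between the minima at the two ends of the path, in electronic energy at ωB97M-V/def2-TZVP//B3LYP-D3(BJ)/def2-SVP in the gas phase.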